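The forecaster could see the two drawn structures, the list of bonds that change, and the method that was going to be applied. It saw no energy, no distance and no bond order.

What do the structures say? The reactant is `C[C:7](=O)[CH:2](C)C[C:5](C)=[CH2:4]`, a ketone whose carbonyl carbon C7 is bonded to C2, with a methylene group between C2 and the alkene carbon C5. The product is `C[C:7](=O)[CH2:4][C:5]1(C)C[CH:2]1C`. C2-C7 breaks, C7-C4 forms, and C2-C5 forms, which closes a three-membered ring in the drawn product. The acetyl group has moved from C2 to the former alkene terminus C4.

How high should the barrier be? The forecaster reasoned that the acetyl group would have to travel with no heteroatom or anion to stabilise it. It pictured the saddle point as a pair of weakly coupled radical centres. The forecaster thought that the methyl groups on C2 and C5 would help somewhat, and that the carbonyl group would ease the stretching of the bond to C2. These aids were expected to take away only a small part of the cost.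

Where should the migrating carbon be? The forecaster expected C7 to be almost equally distant from C2 and C4, and it expected C7 to stay somewhat closer to the carbon it leaves. It reasoned that the new bond to C4 would be completed last, since the product ring would be costly to build.

Where on the path should the saddle point lie? The forecaster judged that the exchange of a pi bond for a ring sigma bond would leave the energy almost unchanged, so that the transition state should sit about midway.

Now the geometry. At the saddle point the path has a single stage, and the reacting atoms form a ring of four atoms. The optimised structure has a C2-C7 distance of 2.02 Å at the transition state. On the departing bond, the forecast of 2.20 Å for C2-C7 is 0.18 Å longer than the calculated value.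

The acetyl carbon's new contact comes next: the same structure shows a C7-C4 distance of 1.69 Å. The forecast of 2.40 Å for C7-C4 is 0.71 Å longer than the calculated value. The guess that C7 would stay closer to the carbon it leaves does not hold: it is clearly closer to C4. The ring bond stands at a C2-C5 distance of 2.10 Å.

How high is the climb? For what comes now, energies are given in electronic energy at ωB97M-V/def2-TZVP//B3LYP-D3(BJ)/def2-SVP in the gas phase, unless something else is named, and a barrier is counted from the minimum at the reactant end of the path. The calculation gives a barrier in electronic energy above the minimum at the reactant end of the path at ωB97M-V/def2-TZVP//B3LYP-D3(BJ)/def2-SVP in the gas phase that comes to 76.1 kcal/mol. As to this height, the blind forecast of 60.0 kcal/mol for the barrier in electronic energy above the minimum at the reactant end of the path at ωB97M-V/def2-TZVP//B3LYP-D3(BJ)/def2-SVP in the gas phase lies 16.1 kcal/mol under the calculated value.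

How far have the bonds come? Here the charges are IAO charges and the bond orders are of Wiberg's kind, in the IAO basis, at B3LYP-D3(BJ)/def2-SVP. For the acetyl carbon's new bond, C7-C4 has covered 73% of the way to its product bond order at the transition state, while C2-C7 has covered 45% of the way to its product bond order. For the ring closure, C2-C5 has covered 23% of the way to its product bond order. The guess that the new bond to C4 would come last does not hold: at the saddle point it is the furthest along of these bonds. On average the three forming and breaking bonds stand at 47% of their change in bond order. Regarding the place of the saddle point on the path, the blind forecast that the transition state would be central holds: this is a central transition state.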